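Bonds to make in `CO[c:8]1[cH:5][cH:6]o[cH:9]1.FC[CH:2]=[O:1]>>CO[C:8]1=[CH:5][C@H:6]2O[C@@H:9]1[C@H:2](CF)[O:1]2`: C9-C2 and C6-O1, and no bond breaks outright. C9 and C6 are the two carbons flanking the ring oxygen of `CO[c:8]1[cH:5][cH:6]o[cH:9]1`, with the methoxy group on C8. C2 and O1 are the carbonyl pair of `[O:1]=[CH:2]CF`. Joining them bridges the old ring through C2 and O1. Along the way C2-O1 drops to a single bond, C9-C8 and C5-C6 drop to single bonds, and C8-C5 rises to a double bond. Transition state in both reactions: the reacting atoms form a ring of six atoms, exo.

Now the one change. The second reaction is `CO[c:8]1[cH:5][cH:6]o[cH:9]1.Fc1ccc(C[CH:2]=[O:1])cc1>>CO[C:8]1=[CH:5][C@H:6]2O[C@@H:9]1[C@H:2](Cc1ccc(F)cc1)[O:1]2`, with the same ring partner and the aldehyde `[O:1]=[CH:2]Cc1ccc(F)cc1`. Both aldehydes have a methylene on C2. In the fluoro member that methylene carries a fluorine; in the 4-fluorophenyl member it carries the 4-fluorophenyl ring. C2 gains a bond, and the changed group sits on the carbon next to C2, on neither C2 nor O1 itself.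

Open questions for later me: what does this swap do to the barrier? Does it touch the bond at C2, or the bond at O1? Does the end of the step move too?

Barrier needs a convention: the setting, unless another is named: electronic energy, ωB97M-V/def2-TZVP//B3LYP-D3(BJ)/def2-SVP, the gas phase, with a barrier measured from the separated molecules. Between the two members, going from the fluoro member to the 4-fluorophenyl member raises the barrier in electronic energy above the separated molecules at ωB97M-V/def2-TZVP//B3LYP-D3(BJ)/def2-SVP in the gas phase by 3.4 kcal/mol, from 15.2 kcal/mol to 18.6 kcal/mol.

On to the transition states. Note for reading them: bond orders are Wiberg bond orders in the IAO basis, at B3LYP-D3(BJ)/def2-SVP. Start with C9-C2, the bond at C2, then C6-O1, the bond at O1. How long is each one at the saddle point, and how much of its bond order change has it made in each member? Here the calculation has this: the two members are about the same in the C9-C2 distance, the C6-O1 distance, the share of its change in bond order that C9-C2 has made and the share of its change in bond order that C6-O1 has made, all at the transition state. Which new bond has come further inside each member? For the pair, at the transition state of the fluoro member, C9-C2 is further along than C6-O1, and C9-C2 is further along than C6-O1 at the transition state of the 4-fluorophenyl member. Where on the path does the saddle point sit? Computed position: the transition state is central in both members.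

Where the step ends: the bridged products `CO[C:8]1=[CH:5][C@@H:6]2[O:1][C@@H:2](CF)[C@H:9]1O2` and `CO[C:8]1=[CH:5][C@@H:6]2[O:1][C@@H:2](Cc3ccc(F)cc3)[C@H:9]1O2`, each with the double bond at C8-C5. For these two, the reaction energy in electronic energy between the separate, relaxed molecules of the two sides at ωB97M-V/def2-TZVP//B3LYP-D3(BJ)/def2-SVP in the gas phase for the 4-fluorophenyl member, -6.0 kcal/mol, is higher than that for the fluoro member, -7.9 kcal/mol.

Last check, with the energies from the geometry step itself: the barrier in electronic energy above the separated molecules at B3LYP-D3(BJ)/def2-SVP in the gas phase for the fluoro member, 12.8 kcal/mol, is lower than that for the 4-fluorophenyl member, 16.0 kcal/mol.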